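Look at which groups flank the reacting carbons in this reaction: `C[C:8]1=[C:10](C(F)(F)F)[CH2:4][CH:3]=[CH:6][CH2:7]1>>C[c:8]1[c:10](C(F)(F)F)[cH:4][cH:3][cH:6][cH:7]1.[H][H]`. As drawn, from left to right, this step is a loss of dihydrogen from a cyclohexa-1,4-diene to an arene. Which atoms react? C4 and C7, the two methylene carbons of the six-membered ring in the diene. What stands next to them? C4 is bonded to C10, which bears the trifluoromethyl group, and to C3, a ring carbon with one hydrogen. C7 is bonded to C8, which bears the methyl group, and to C6, a ring carbon with one hydrogen. C4 and C7 stand para to each other. Which bonds must change? The H4-C4 bond breaks, the C7-H7 bond breaks, and the new H4-H7 bond forms, giving dihydrogen. What becomes of the ring? It ends as the arene, with the methyl and trifluoromethyl groups on neighbouring carbons. C4-C10, C4-C3, C8-C7 and C7-C6, drawn single in the diene, gain double-bond character; C10-C8 and C6-C3, drawn double, become ring bonds of the arene. The zero of every barrier is the reactant at its lowest located minimum; nothing was optimised in a solvent model: the gas-phase geometries are kept, and the energy in such a model is computed on them as they are; the barriers told here are electronic energies, all at B3LYP-D3(BJ)/def2-SVP. This step has a barrier of 46.0 kcal/mol in the gas phase and one of 45.9 kcal/mol in a conductor-like polarizable continuum model of acetonitrile, a shift of -0.1 kcal/mol with the change of medium. Across the 117 steps counted in this class, the same change of medium shifts the barrier by -0.3 kcal/mol in the median, and by -0.5 kcal/mol to -0.1 kcal/mol in eight of ten; this step, itself counted, lies at the upper edge of that span. With a further step of the class in view, the barrier in the conductor-like model of acetonitrile is estimated as the one in the gas phase less 0.3 kcal/mol; that estimate has a margin of 0.2 kcal/mol, the span's greatest distance from the median; the margin is on the shift alone, not on how true the continuum model is; more than half of the median shift is margin here (0.2 kcal/mol of 0.3 kcal/mol): the direction carries to a further step, the size much less so. Carried out on this step, the rule gives 46.0 kcal/mol less 0.3 kcal/mol, that is 45.7 kcal/mol; computed in the conductor-like model of acetonitrile, the barrier is 45.9 kcal/mol, a distance of 0.2 kcal/mol, inside the margin; the barrier in the gas phase, left as it is, lies 0.1 kcal/mol from the value computed in the conductor-like model of acetonitrile: nearer than the rule's estimate.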